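`CC(C)O[C:6](=[O:2])[CH2:7][SiH:9](C)C`

Look at Si9-O2 and Si9-C7 in this drawing: `CC(C)O[C:6](=[O:2])[CH2:7][SiH:9](C)C>>CC(C)O[C:6]([O:2][SiH:9](C)C)=[CH2:7]`. The step drawn here, read from left to right, is a 1,3-shift of a silyl group from carbon to oxygen.

Which of the two is new? Si9-O2 forms, between the silicon and the carbonyl oxygen of the ester. Si9-C7 breaks, and Si9 passes from C7 to O2.

What are you starting from? The left-hand molecule is an isopropyl ester, with C6 as its carbonyl carbon, double-bonded to O2 and single-bonded to the isopropoxy oxygen. That oxygen links C6 to a carbon bearing two methyl groups and one hydrogen. C7 is a methylene carbon between C6 and Si9, and Si9 carries two methyl groups and one hydrogen.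

And what do you end with? The right-hand molecule is a ketene acetal. C7-C6 rises to a double bond, and C7 is a methylene end with two hydrogens and no silicon on it. C6-O2 drops to a single bond. C6 carries two oxygens, O2 and the isopropoxy oxygen, each by a single bond. O2 bridges C6 and Si9.

The comparison is of electronic energies in the gas phase; the geometries come from B3LYP-D3(BJ)/def2-SVP and stay the same at both levels; a reaction energy is the difference between the reactant and the product, each at its lowest located minimum. For this step the calculation gives a reaction energy of 1.4 kcal/mol at M06-2X/def2-TZVP and of 4.3 kcal/mol at ωB97M-V/def2-TZVP: the reaction energy shifts by +2.9 kcal/mol. Over 203 counted steps of this class, the shift has a median of +2.9 kcal/mol, eight of ten from +2.5 kcal/mol to +3.4 kcal/mol; among those counted, this step lies inside that span. Given a further step of the class, the estimate of the reaction energy at ωB97M-V/def2-TZVP is the value at M06-2X/def2-TZVP plus 2.9 kcal/mol; the margin is 0.5 kcal/mol (how far the span above reaches from its median); it is the shift's spread that the margin measures: how near either level comes to the true value is another matter. On this step 1.4 kcal/mol plus 2.9 kcal/mol gives 4.3 kcal/mol, which is the value computed at ωB97M-V/def2-TZVP to the tenth.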